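Start with the ring of six reacting atoms at the saddle point of this step, `COC(=O)[c:8]1o[cH:7][cH:4][cH:3]1.CC/[CH:5]=[N:6]/C>>CC[C@H:5]1[C@@H:7]2O[C@@:8](C(=O)OC)([CH:3]=[CH:4]2)[N:6]1C`: C8, C3, C4, C7, C5 and N6. The step drawn here, read from left to right, is a hetero-Diels-Alder reaction of a diene with a heterodienophile. Now read the structures, and you can name each change yourself. On the left you have a five-membered ring holding one oxygen, with the ester group on C8 and a hydrogen on C7; beside it stands an imine with an ethyl group on C5 and a methyl group on N6. Which bonds must form? C7-C5 forms and C8-N6 forms, two new bonds. And what happens to the bonds already there? C5-N6 drops to a single bond, C7-C4 drops to a single bond, C3-C8 drops to a single bond, and C4-C3 rises to a double bond. In the product the ring oxygen stands as a bridge between C7 and C8, and C8 carries the ester group, the oxygen, N6 and C3. The transition state is endo, with ethyl as the reference group.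

Where was this saddle point found? It and the minima on both sides were optimised at B3LYP-D3(BJ)/def2-SVP in gas phase, and every other level you meet today is a single point on these geometries. That leaves open questions for you. How high is the barrier at each level, and what reaction energy comes with it?

For the energies, unless something else is named, barriers are counted from the separated molecules and given in electronic energy, in the gas phase, at B3LYP-D3(BJ)/def2-SVP. At the geometry's own level the step has a 30.3 kcal/mol barrier in electronic energy above the separated molecules at B3LYP-D3(BJ)/def2-SVP in the gas phase. For the step as a whole, the calculation gives a reaction energy of 8.0 kcal/mol in electronic energy between the separate, relaxed molecules of the two sides at B3LYP-D3(BJ)/def2-SVP in the gas phase.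

Now take B3LYP/6-31G(d). Here you get a 39.8 kcal/mol barrier in electronic energy above the separated molecules at B3LYP/6-31G(d)//B3LYP-D3(BJ)/def2-SVP in the gas phase. Beside it stands a reaction energy of 18.4 kcal/mol in electronic energy between the separate, relaxed molecules of the two sides at B3LYP/6-31G(d)//B3LYP-D3(BJ)/def2-SVP in the gas phase. How far is that barrier from the geometry's own level? With B3LYP-D3(BJ)/def2-SVP as the reference, B3LYP/6-31G(d)//B3LYP-D3(BJ)/def2-SVP gives a barrier, counted from the separated molecules, that is 9.5 kcal/mol higher, in electronic energy in the gas phase.

What does PBE0-D3(BJ)/def2-TZVP give? The calculation arrives at a 30.3 kcal/mol barrier in electronic energy above the separated molecules at PBE0-D3(BJ)/def2-TZVP//B3LYP-D3(BJ)/def2-SVP in the gas phase. With it comes a reaction energy of 3.8 kcal/mol in electronic energy between the separate, relaxed molecules of the two sides at PBE0-D3(BJ)/def2-TZVP//B3LYP-D3(BJ)/def2-SVP in the gas phase. And the shift? From B3LYP-D3(BJ)/def2-SVP to PBE0-D3(BJ)/def2-TZVP//B3LYP-D3(BJ)/def2-SVP the barrier, counted from the separated molecules, moves by 0.0 kcal/mol: the two values count as about the same; both barriers are in electronic energy in the gas phase.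

That leaves ωB97M-V/def2-TZVP. Your step now has a 33.2 kcal/mol barrier in electronic energy above the separated molecules at ωB97M-V/def2-TZVP//B3LYP-D3(BJ)/def2-SVP in the gas phase. Alongside it you find a reaction energy of 2.2 kcal/mol in electronic energy between the separate, relaxed molecules of the two sides at ωB97M-V/def2-TZVP//B3LYP-D3(BJ)/def2-SVP in the gas phase. And the shift here? With B3LYP-D3(BJ)/def2-SVP as the reference, ωB97M-V/def2-TZVP//B3LYP-D3(BJ)/def2-SVP gives a barrier, counted from the separated molecules, that is 2.9 kcal/mol higher, in electronic energy in the gas phase.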